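On seeing `C/[CH:6]=[N:9]\C[C@@H:1](C)[O:4]O>>C[C@@H:6]([N:9]1C[C@H:1]1C)[O:4]O` the forecaster thought of a substitution coupled to an addition. The drawing can be read before anything is assumed. C1 carries the hydroperoxy group through O4, and N9 stands one methylene away from C1, doubly bonded to C6. In the product C1-N9 forms and closes a three-membered ring, C6-O4 is a new bond, C1-O4 is lost, and C6-N9 drops to a single bond. The hydroperoxy group has therefore moved from C1 to C6. Three things have to be known about this step: how high its barrier stands, how long the two new bonds are at the transition state, and where on the path that transition state sits.

What could be said of these from the structures alone? The forecaster pictured the lone pair of N9 pushing into C1 and the density collecting on O4 being absorbed by C6. The forecaster reasoned that displacing a hydroperoxide oxygen from an unactivated secondary carbon should be costly with no acid or polar medium to assist it. It reasoned that the neutral imine nitrogen should attack at a poor backside angle because the new ring would have only three atoms. Closing that ring was thought to offset much of the gain from turning the carbon-nitrogen pi bond into two sigma bonds. The forecaster concluded that the step should be roughly thermoneutral or mildly uphill. From these features the forecaster inferred a figure for the barrier. The forecaster expected C1-N9 to be substantially but incompletely formed at the transition state. It reasoned that C6-O4 should be somewhat shorter because the electron-rich oxygen should add readily to the electrophilic imine carbon. The forecaster judged that balanced bond making and breaking should place the transition state centrally on the path.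

Each of these claims now needs its number, and the energy comes up for testing with a convention attached: unless something else is named, an energy here is an electronic energy at B3LYP-D3(BJ)/def2-SVP in the gas phase, and a barrier is counted from the minimum at the reactant end of the path. How far apart do the two ends of the path lie? The calculation gives a 21.3 kcal/mol reaction energy in electronic energy between the minima at the two ends of the path at B3LYP-D3(BJ)/def2-SVP in the gas phase. At this level the step is further uphill than the forecaster expected. And the climb itself? The step requires a barrier of 68.6 kcal/mol in electronic energy above the minimum at the reactant end of the path at B3LYP-D3(BJ)/def2-SVP in the gas phase. The blind forecast of 38.0 kcal/mol for the barrier in electronic energy above the minimum at the reactant end of the path at B3LYP-D3(BJ)/def2-SVP in the gas phase came out 30.6 kcal/mol too low.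

Does the path pause anywhere on the way? The path has a single stage. What motion belongs to the saddle point? The optimised structure has a single imaginary frequency of 322i cm-1. Of the stretching of the three forming and breaking bonds in the imaginary mode, C1-O4 makes up 64%.

Now the lengths, bond by bond. The closed ring has C1-N9 at 1.46 Å at the product end of the path, and the saddle point has C1-N9 at 2.19 Å at the transition state. The forecast of 2.05 Å for C1-N9 came out 0.14 Å too short, which counts as a hit. The next bond to ask about joins the oxygen to the imine carbon. The product holds C6-O4 at 1.43 Å at the product end of the path, and the saddle point holds C6-O4 at 1.56 Å at the transition state. The forecast of 1.95 Å for C6-O4 came out 0.39 Å too long. What of the bond being lost? The reactant has C1-O4 at 1.43 Å at the reactant end of the path, and the saddle point has C1-O4 at 2.09 Å at the transition state.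

Where, then, does the saddle point sit on the path? Answering that takes charges and bond orders, and charges are IAO charges and bond orders are Wiberg bond orders in the IAO basis. What happens on the atoms of the old double bond? The reactant has a charge of -0.28 e on N9 at the reactant end of the path, and the saddle point has a charge of -0.44 e on N9 at the transition state. At the imine carbon the pair reads a charge of 0.05 e on C6 at the reactant end of the path and a charge of 0.18 e on C6 at the transition state. The migrating oxygen shows a charge of -0.23 e on O4 at the reactant end of the path and a charge of -0.23 e on O4 at the transition state.

The bonds themselves come next. The saddle point carries a bond order of 0.35 for C1-N9, a bond order of 0.71 for C6-O4 and a bond order of 0.33 for C1-O4. The old double bond stands at a bond order of 1.22 for C6-N9. And the sequence along the path? Along the path C1-N9 lags behind C6-O4, and along the path C1-N9 lags behind C1-O4. How far has each bond come? C1-N9 has covered 36% of the way to its product bond order at the transition state, and C6-O4 has covered 77% of the way to its product bond order. C1-O4 has covered 66% of the way to its product bond order. The three forming and breaking bonds have made 59% of their change in bond order on average. The blind forecast that the transition state would be central holds: the saddle point is central.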